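`COc1ccccc1[CH2:5][CH2:1][S@@:7](C)=[O:8]>>COc1ccccc1[CH:5]=[CH2:1].C[S:7][OH:8]`

`C[S@:7](=[O:8])[CH2:1][CH2:5]c1cccc(Cl)c1>>C[S:7][OH:8].Clc1cccc([CH:5]=[CH2:1])c1`

The pair shown is made of two reactions of a single class: from left to right as drawn, a sulfoxide syn elimination each time.

The single change between the two structures is the aryl group on C5: the 2-methoxyphenyl member carries a 2-methoxyphenyl ring there, the 3-chlorophenyl member a 3-chlorophenyl ring. On the left-hand side of each reaction stands one molecule, a sulfoxide in which C5 bears that ring and H5, C1 joins C5 to S7, and S7 bears a methyl group and O8. On the right-hand side stand two molecules: an alkene with the ring on C5 and with C1 as its methylene end, and a small molecule in which S7, bearing the methyl group, is bonded to O8, and O8 to the former H5. In both reactions the right-hand side has the new bond H5-O8, while H5-C5 and C1-S7 are gone; C5-C1, drawn single on the left, rises to a double bond on the right, and S7-O8, drawn double on the left, drops to a single bond. The changed group stands directly on C5, an atom whose bonds change, on both sides. Within the ring, the methoxy group of the 2-methoxyphenyl member sits on the ring carbon next to the one bonded to C5, and the chlorine of the 3-chlorophenyl member sits one ring carbon beyond that position.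

For both members the reaction energy is taken between the separate, relaxed molecules of the two sides, right-hand side less left-hand side; the same structures, optimised at B3LYP-D3(BJ)/def2-SVP, are used for both kinds of energy, and the harmonic frequencies come from that level; lower means further towards the negative; at 1.0 kcal/mol or less apart, two reaction energies are too close to call; the level B3LYP-D3(BJ)/def2-SVP and the gas phase are common to the four reaction energies; free energy is meant at 298.15 K, with each molecule as an ideal gas at 1 atm; where one molecule becomes two, vibration is traded for the free motion of a further molecule, and the entropy so gained puts the reaction energy in free energy below the electronic one.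

In electronic energy the 2-methoxyphenyl member shows a reaction energy of 12.2 kcal/mol, the 3-chlorophenyl member one of 11.0 kcal/mol: the 3-chlorophenyl member is lower in reaction energy by 1.2 kcal/mol.

The reaction energies in free energy are -3.5 kcal/mol (the 2-methoxyphenyl member) and -4.7 kcal/mol (the 3-chlorophenyl member); the 3-chlorophenyl member's reaction energy is the lower of the two, by 1.2 kcal/mol.

On paper, the 3-chlorophenyl member's reaction forwards and the 2-methoxyphenyl member's backwards add up to an exchange, whose energy is the 3-chlorophenyl member's reaction energy less the 2-methoxyphenyl member's.

Between electronic energy and free energy the shifts in reaction energy are -15.7 kcal/mol for the 2-methoxyphenyl member, -15.7 kcal/mol for the 3-chlorophenyl member; the difference is -1.2 kcal/mol both times: unchanged to the tenth.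

From 69 reactions of this class 74 pairs were formed and counted: 0.8 kcal/mol is the median size of a difference's change, 15.5 kcal/mol that of a reaction energy's shift; in eight pairs out of ten the change is 1.5 kcal/mol or less; for the 47 pairs that can be ranked in electronic energy, the ranking in free energy is the same in 40, reversed in none and too close to call in 7; this pair was itself counted.

If the pair is a new one of this class, carry the difference in electronic energy over unchanged; eight times out of ten the difference in free energy lies within 1.5 kcal/mol of that; the lower member stays the lower in 40 of 47 pairs that can be ranked; single reaction energies are shifted at least twice as much, 15.5 kcal/mol against 0.8 kcal/mol in the median; the accuracy of the harmonic treatment is not what these counts test.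

In this pair the difference is the same to the tenth at both settings, within the rule's 1.5 kcal/mol; and the 3-chlorophenyl member keeps the lower reaction energy from electronic energy to free energy.

How often such an estimate holds was counted on some computed cases of the class; for further cases it may hold less often.

A basis as small as def2-SVP describes oxidised sulfur poorly. On the same geometries the more reliable ωB97M-V/def2-TZVP gives electronic reaction energies of +20.0 kcal/mol for the 2-methoxyphenyl member and +17.7 kcal/mol for the 3-chlorophenyl member. In free energy that makes +4.3 kcal/mol for the 2-methoxyphenyl member, which is uphill, not downhill. In free energy that makes +2.0 kcal/mol for the 3-chlorophenyl member, so the sign there depends on the level.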